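How high is the barrier when this ketene adds to an alkyne, and what goes along with it as the group on the alkyne changes? Let us take that slowly and begin with the drawing.

Here is the methyl member as a reaction: `C[C:4](C)=[C:6]=O.C[C:8]#[CH:5]>>C[C:4]1(C)[C:6](=O)[CH:5]=[C:8]1C`. In the ketene `C[C:4](C)=[C:6]=O`, C4 carries two methyl groups and C6, its neighbour, carries the oxygen. In the alkyne `[CH:5]#[C:8]C`, C5 carries a hydrogen and C8 carries the methyl group. Two bonds form, C4-C8 and C6-C5. C4-C6 drops to a single bond, and the triple bond of the alkyne ends as a double bond. The product `C[C:8]1=[CH:5][C:6](=O)[C:4]1(C)C` has a four-membered ring. In it, C4 keeps its two methyl groups, C6 keeps its oxygen, and C8 keeps its group.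

Only that group varies from member to member, and it stands directly on a reacting atom. The partners are `[CH:5]#[C:8]C` for methyl, `[CH:5]#[C:8]COC` for methoxymethyl, `[CH:5]#[C:8][Si](C)(C)C` for trimethylsilyl and `[CH:5]#[C:8]Cl` for chloro. Read the atom that is bonded to C8. Two members place a carbon there, one places a silicon, and one places a chlorine. In the methoxymethyl member, the oxygen stands one carbon away from C8.

Here is what the forecaster reasoned from the structures alone. The forecaster reasoned that C5 would push toward the electrophilic carbon C6 first and that C8 would take on positive character. The forecaster expected that the methyl group would give the lowest barrier, since it should donate toward C8 and should be small. The forecaster thought that methoxymethyl would sit a little above methyl, with its oxygen blunting that donation. Chloro was expected to come above both, because its inductive pull should weaken the alkyne as a donor. Trimethylsilyl was expected to have the highest barrier, because its three methyl groups should collide with the two on C4, and silicon should do little for charge on C8.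

Now the energies. For all of them, barriers are counted from the separated molecules; unless something else is named they are given in electronic energy, in the gas phase, at ωB97M-V/def2-TZVP//B3LYP-D3(BJ)/def2-SVP. The blind forecast that the barriers would rise in the order the methyl member, the methoxymethyl member, the chloro member and the trimethylsilyl member does not hold: in rising order of the barrier in electronic energy above the separated molecules at ωB97M-V/def2-TZVP//B3LYP-D3(BJ)/def2-SVP in the gas phase: the trimethylsilyl member, 23.9 kcal/mol; the methoxymethyl member, 25.5 kcal/mol; the methyl member, 27.1 kcal/mol; the chloro member, 29.7 kcal/mol. The four members span a range of 5.8 kcal/mol between the lowest and the highest value of the barrier in electronic energy above the separated molecules at ωB97M-V/def2-TZVP//B3LYP-D3(BJ)/def2-SVP in the gas phase in the series.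

For the next questions, by bond order is meant the Wiberg bond order in the IAO basis, by charge the IAO charge, at B3LYP-D3(BJ)/def2-SVP. How far have the two new bonds come at the transition state? Among the two carbon-bound groups, the optimised structures have C4-C8 at 2.85 Å and C6-C5 at 1.71 Å at the transition state of the methyl member, beside C4-C8 at 2.87 Å and C6-C5 at 1.72 Å at the transition state of the methoxymethyl member. The other two have C4-C8 at 2.83 Å and C6-C5 at 1.76 Å at the transition state of the trimethylsilyl member, beside C4-C8 at 2.97 Å and C6-C5 at 1.73 Å at the transition state of the chloro member. The transition state is early in all four members. At the transition state of the methyl member, C4-C8 is less advanced than C6-C5.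

Does the C4-C8 distance at the transition state go along with the barrier?

Among the four members, in every pair that differs in both, the lower barrier in electronic energy above the separated molecules at ωB97M-V/def2-TZVP//B3LYP-D3(BJ)/def2-SVP in the gas phase goes with the shorter C4-C8 distance at the transition state; in two further pairs the barrier differs though that distance does not.

Next comes the charge on C8. In rising order of the charge on C8 at the transition state: the trimethylsilyl member, -0.22 e; the chloro member, -0.05 e; the methoxymethyl member, 0.06 e; the methyl member, 0.09 e. Does the charge on C8 go along with the barrier?

Among the four members, in four of the six pairs that differ in both, the lower barrier in electronic energy above the separated molecules at ωB97M-V/def2-TZVP//B3LYP-D3(BJ)/def2-SVP in the gas phase goes with the more negative charge on C8 at the transition state, in the other two with the more positive: the two do not go one way together.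

Now the reaction energies. In rising order of the reaction energy in electronic energy between the separate, relaxed molecules of the two sides at ωB97M-V/def2-TZVP//B3LYP-D3(BJ)/def2-SVP in the gas phase: the chloro member, -53.2 kcal/mol; the methoxymethyl member, -45.4 kcal/mol, and the methyl member, -44.5 kcal/mol, about the same; the trimethylsilyl member, -36.6 kcal/mol. Does the reaction energy go along with the barrier here?

Among the four members, in every pair that differs in both, the lower barrier in electronic energy above the separated molecules at ωB97M-V/def2-TZVP//B3LYP-D3(BJ)/def2-SVP in the gas phase goes with the higher reaction energy between the separate, relaxed molecules of the two sides; in one further pair the barrier differs though the reaction energy does not.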